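`CC(C)[C:5](C)=[C:3]=O.COC(=O)[CH:8]=[O:7]>>COC(=O)[C@@H:8]1[C@:5](C)(C(C)C)[C:3](=O)[O:7]1`

`CC(C)[C:5](C)=[C:3]=O.CC(C)[CH:8]=[O:7]>>CC(C)[C@:5]1(C)[C:3](=O)[O:7][C@@H:8]1C(C)C`

The two reactions shown share their class: either one, taken from left to right as drawn, is a [2+2] cycloaddition of a ketene with a carbonyl compound to a beta-lactone.

One thing differs between the two drawings: the group on C8, a methoxycarbonyl group in the methoxycarbonyl member and an isopropyl group in the isopropyl member. Left-hand side, both members: two separate molecules. One is the ketene, with C3 double-bonded to C5 and to its own oxygen, and with C5 carrying a methyl and an isopropyl group. The other is the carbonyl compound, with C8 double-bonded to O7 and carrying a hydrogen plus the varied group. Right-hand side, both members: one molecule with a four-membered ring of three carbons and one oxygen. The ring runs C3, C5, C8, O7 and back to C3. New bonds: C5-C8 and C3-O7. C5-C3 drops to a single bond, and C8-O7 drops to a single bond. The varied group sits directly on C8, an atom whose bonds change, on both sides. On the left, C8 is the carbonyl carbon; on the right, it is a ring carbon bonded to C5 and O7. In the methoxycarbonyl member, C8 is attached to the group's carbonyl carbon; in the isopropyl member, it is attached to the group's central carbon, which bears two methyls.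

Lower means further towards the negative; at 1.0 kcal/mol or less apart, two reaction energies are too close to call; the four reaction energies are electronic energies, computed for the gas phase; structures are not part of the comparison: reactants and products are those optimised at B3LYP-D3(BJ)/def2-SVP for both levels; right-hand side less left-hand side, taken between the separate, relaxed molecules of the two sides: that is either member's reaction energy.

The reaction energies at B3LYP-D3(BJ)/def2-SVP are -39.8 kcal/mol (the methoxycarbonyl member) and -31.8 kcal/mol (the isopropyl member); the methoxycarbonyl member's reaction energy is the lower of the two, by 8.0 kcal/mol.

At ωB97M-V/def2-TZVP, -40.3 kcal/mol is computed as the reaction energy of the methoxycarbonyl member, -33.1 kcal/mol as that of the isopropyl member; the methoxycarbonyl member's reaction energy is the lower of the two, by 7.2 kcal/mol.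

On paper, the isopropyl member's reaction forwards and the methoxycarbonyl member's backwards add up to an exchange, whose energy is the isopropyl member's reaction energy less the methoxycarbonyl member's.

As the level changes, the methoxycarbonyl member's reaction energy shifts by -0.5 kcal/mol, the isopropyl member's by -1.3 kcal/mol; the difference between the two changes by 0.8 kcal/mol, from +8.0 kcal/mol to +7.2 kcal/mol.

Within the class (461 counted pairs from 357 reactions), by size, reaction energies shift by 0.8 kcal/mol in the median and differences change by 0.4 kcal/mol; eight in ten differences change by no more than 0.9 kcal/mol; a lower member can be named at B3LYP-D3(BJ)/def2-SVP in 393 pairs: at ωB97M-V/def2-TZVP the same member is lower in 382, the other in none, and the call is too close in 11; this pair is part of that count.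

On a further pair from this class, carry the difference at B3LYP-D3(BJ)/def2-SVP over unchanged; eight times out of ten the difference at ωB97M-V/def2-TZVP lies within 0.9 kcal/mol of that; the ranking is kept in 382 of 393 ranked pairs; one reaction energy alone shifts by 0.8 kcal/mol in the median, at least double the 0.4 kcal/mol of a difference; the accuracy of either level is not what these counts test.

For this pair the rule is off by 0.8 kcal/mol, a miss within the 0.9 kcal/mol that covers eight pairs in ten; the methoxycarbonyl member stays the lower member, at B3LYP-D3(BJ)/def2-SVP and at ωB97M-V/def2-TZVP.

How often such an estimate holds was counted on some computed cases of the class; for further cases it may hold less often.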